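Bonds to be made and broken, by atom label, read off this drawing: `C[N+:4](=[CH2:9])[N-:7]C(=O)C(F)(F)F.CC(=O)[C:6](C)=[CH2:1]>>CC(=O)[C@@:6]1(C)[N:7](C(=O)C(F)(F)F)[N:4](C)[CH2:9][CH2:1]1`. The step drawn here, read from left to right, is a 1,3-dipolar cycloaddition of an azomethine imine to an alkene.

Two bonds form: C9-C1 and N7-C6. Nothing is drawn as a clean break, but two double bonds go: C9-N4 drops to a single bond, and C1-C6 drops to a single bond.

Left side, molecule one: the azomethine imine `[CH2:9]=[N+:4](C)[N-:7]C(=O)C(F)(F)F`. It is drawn with a formal positive charge on N4 and a formal negative charge on N7. N4 has a methyl group and a double bond to the methylene carbon C9; N7 has the trifluoroacetyl group.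

Left side, molecule two: the alkene `[CH2:1]=[C:6](C)C(C)=O`, a small ketone with its double bond at the end of the chain. C1 is the bare methylene end. C6, the other alkene carbon, has both substituents, a methyl group and an acetyl group.

Pairing to note: methylene C9 joins methylene C1, and the acylated nitrogen N7 joins the substituted carbon C6.

Right side: one neutral molecule, `CC(=O)[C@:6]1(C)[CH2:1][CH2:9][N:4](C)[N:7]1C(=O)C(F)(F)F`, a pyrazolidine, which is a five-membered ring with two adjacent nitrogens. Round the ring from C6: N7, N4, C9, C1, and back to C6. Both formal charges are gone. C6 is now a quaternary stereocentre, drawn with one defined configuration.

Shape of the transition state, for the record: exo, with acetyl as the reference group, and s-cis at the non-reacting carbonyl group on C6.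

Each reaction energy is the difference between the separate, relaxed molecules of the two sides: what the product side has, less what the reactant side has; in this class two molecules become one; geometries, harmonic frequencies and energies are all computed at B3LYP-D3(BJ)/def2-SVP in the gas phase. For this step the calculation gives a reaction energy of -43.1 kcal/mol in electronic energy and of -38.6 kcal/mol with zero-point energy: its correction is +4.5 kcal/mol. Joining two molecules into one turns part of their free motion into vibrations; each vibration holds zero-point energy even at absolute zero, and the product side carries more of that energy. Taking every class together, over 22,029 computed steps in which two molecules become one, none larger than 28 non-hydrogen atoms, the corrections centre on a median of +4.5 kcal/mol, with four in five between +3.4 kcal/mol and +5.6 kcal/mol; for a similar step of a class not counted here: add 4.5 kcal/mol to its electronic reaction energy; margin 1.1 kcal/mol. That count is mostly of cycloadditions, though, and a whole class of any kind can lie outside its margin. Among 238 counted steps of this class the median correction is +4.7 kcal/mol; +4.3 kcal/mol to +5.1 kcal/mol holds four in five; this step's own correction lies inside that range. The class's rule gives a further step's reaction energy with zero-point energy as its electronic reaction energy plus 4.7 kcal/mol, give or take 0.4 kcal/mol, as far as that range reaches from the median; the two margins come from how far the corrections scatter; the error of the level itself is in neither. On this step the rule by the count of molecules gives -38.6 kcal/mol, which is the computed value to the tenth. By the class's median, -43.1 kcal/mol plus 4.7 kcal/mol, the estimate for this step is -38.4 kcal/mol: a gap of 0.2 kcal/mol to the computed -38.6 kcal/mol, inside the class's margin of 0.4 kcal/mol; on this step the rule by the count of molecules is the closer of the two.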